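In `C[C:6]1=[N:7][C@@H:9](N)[NH:2]O1>>C[C@:6]1(/[N:7]=[CH:9]/N)O[NH:2]1`, C6 carries a methyl group and a ring oxygen, C9 carries an amino group and one hydrogen, and N2 carries one hydrogen and that same oxygen. N7 stands between C6 and C9 and carries no hydrogen. The class of this step gathers steps that start from one molecule, drawn from a public data set and recomputed alike, in each of which, as here, a carbon-nitrogen bond forms, a carbon-nitrogen bond breaks, a carbon-nitrogen single bond becomes a double bond and a carbon-nitrogen double bond becomes a single bond. Of a structure only the changing bonds, and which of them have an atom in common, decide on membership; 10 non-hydrogen atoms is the largest member's size.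

What is the starting molecule? It is a five-membered ring of C6, N7, C9, N2 and the oxygen. The ring holds one double bond, between C6 and N7, and C9 is a stereocentre.

Which bonds change, and between which atoms? The C9-N2 bond breaks and the N2-C6 bond forms. C6-N7 drops to a single bond, and C9-N7 rises to a double bond. At the saddle point the reacting atoms N2, C6, N7 and C9 form a ring of four atoms.

What is new in the product? A three-membered ring of C6, N2 and the oxygen now stands in place of the five-membered one. C6 is a stereocentre that bears the methyl group, the oxygen, N2 and N7. The open chain on C6 ends at C9, which bears one hydrogen and the amino group.

Both barriers are electronic energies in the gas phase, counted from the minimum at the reactant end of the path, on geometries from B3LYP-D3(BJ)/def2-SVP.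

At B3LYP/def2-SVP this step's barrier is 58.6 kcal/mol, at B3LYP-D3(BJ)/def2-SVP 58.7 kcal/mol: a move by +0.1 kcal/mol. Eight of ten of the 116 steps of its class computed alike show a move between -2.3 kcal/mol and 0.0 kcal/mol, with a median of -0.7 kcal/mol: this step lies over the upper end of that span. The class moves by -0.7 kcal/mol in the median, by less than its allowance; on a single step the median may help or not; for a next step computed alike expect the barrier at B3LYP-D3(BJ)/def2-SVP within 1.6 kcal/mol of its barrier at B3LYP/def2-SVP plus the class's median: eight of ten or more of the counted steps lay inside. With nothing added this step's barriers at B3LYP/def2-SVP and at B3LYP-D3(BJ)/def2-SVP lie 0.1 kcal/mol apart; adding the median gives 57.9 kcal/mol and leaves 0.8 kcal/mol: within the allowance; here the barrier at B3LYP/def2-SVP taken as it is lies nearer than the sum; the allowance is the greater distance from the median to an end of the span, so a step past the end nearer the median may still lie within it. The 116 steps counted include this step.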